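Look at the drawn reactant `C[O:6][C@@H:8](C)[CH2:7][OH:5]` before anything else. What sits on the reacting atoms? C8 bears a methyl group, one hydrogen and the methoxy oxygen O6. Its neighbour C7 is a methylene carbon that bears the hydroxyl oxygen O5. Now put the product `C[O:6][CH2:7][C@@H:8](C)[OH:5]` beside it. There O6 sits on C7 and O5 sits on C8. No hydrogen changes its place, and the carbon skeleton is the same on both sides.

Which bonds have to change? You can count four. C8-O6 breaks and C7-O5 breaks. C8-O5 forms and C7-O6 forms. The two oxygens trade carbons, and the four reacting atoms make up a ring of four atoms at the saddle point.

What would you say about that ring with nothing but the drawing in hand? A forecaster who saw only the structures tried this. The forecaster reasoned that both oxygens would have to bridge both carbons at once. It reasoned that two carbon-oxygen single bonds would be weakened at the same moment, and that a neutral molecule in the gas phase would offer no ionic help. In the forecaster's view neither oxygen would be a good leaving group in neutral form. A barrier beyond thermal reach was therefore expected.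

On the geometry, the forecaster argued from the difference between the two carbons. The forecaster thought that the secondary carbon would tolerate a weakly positive centre better than the primary one, so that its bonds to both oxygens could stretch further. The forming bond at C8 should then be the longer and less developed of the two. The forecaster judged that the primary carbon would keep its oxygens closer, and that the methoxy oxygen would be the slightly better donor toward carbon. The forming bond at C7 was expected to be the one further along.

Now to the saddle point itself. How long are the four bonds of the ring? The calculation gives C8-O6 at 2.01 Å and C7-O5 at 1.93 Å and C8-O5 at 2.00 Å and C7-O6 at 1.92 Å at the transition state. On the forming bond at the secondary carbon: the forecast of 2.05 Å for C8-O5 is 0.05 Å longer than the calculated value and counts as a hit. On the forming bond at the methylene carbon: the forecast of 1.95 Å for C7-O6 is 0.03 Å longer than the calculated value and counts as a hit.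

Lengths are one view of the ring, and you will also want to know how much bonding each contact carries. A word on terms: by bond order is meant the Wiberg bond order in the IAO basis, by charge the IAO charge, at B3LYP-D3(BJ)/def2-SVP on the data set's geometries. For the two breaking bonds, the bond order of C7-O5 at the transition state, 0.42, is larger than that of C8-O6, 0.35. For the two forming bonds, the bond order of C8-O5 at the transition state, 0.36, and that of C7-O6, 0.39, are about the same.

How far has each bond come between the two drawn sides? On the breaking pair: C8-O6 has made 64% of its change in bond order at the transition state, and C7-O5 has made 59% of its change in bond order. On the forming pair: C8-O5 has made 35% of its change in bond order, and C7-O6 has made 39% of its change in bond order. On the comparison of the two forming bonds: the blind forecast that C7-O6 would be further along than C8-O5 at the transition state does not hold: at the transition state, C7-O6 and C8-O5 are about equally far along. And breaking against forming at C8? At the transition state, C8-O5 is less advanced than C8-O6. For the ring as a whole, on average the four forming and breaking bonds stand at 49% of their change in bond order at the transition state, and this is a central transition state.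

Where does the charge sit in this ring? On the carbons the calculation puts C8 with a charge of 0.14 e at the transition state and C7 with a charge of -0.01 e. On the oxygens it puts O5 with a charge of -0.66 e and O6 with a charge of -0.52 e.

Only now do you ask about energy. For everything that comes next, the level is B3LYP-D3/TZVP in the gas phase and the energies are given in electronic energy, unless something else is named; a barrier is counted from the reactant as the data set optimised it on its own. Bond orders and charges are ours, at B3LYP-D3(BJ)/def2-SVP on the geometries of the RGD1 data set; the energies are that set's own, at B3LYP-D3/TZVP; the set assigned the saddle point to this reaction with a trained classifier, and it reports no path followed from it at a DFT level. The data set lists this step in the opposite direction: the side told here as the reactant is the one that it lists as the product, and the barrier told here is counted from the data set's own energies of the saddle point and of that side.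

How high is the climb? The calculation gives a barrier in electronic energy at B3LYP-D3/TZVP in the gas phase (above the reactant as the data set optimised it on its own) that comes to 78.3 kcal/mol. On that height: the blind forecast of 72.0 kcal/mol for the barrier in electronic energy at B3LYP-D3/TZVP in the gas phase (above the reactant as the data set optimised it on its own) lies 6.3 kcal/mol under the calculated value.

How do the two sides compare? The calculation gives a reaction energy of -1.3 kcal/mol in electronic energy at B3LYP-D3/TZVP in the gas phase (between the molecules of the two sides, each as the data set optimised it on its own). And the way back? For that the calculation gives a reverse barrier of 79.6 kcal/mol in electronic energy at B3LYP-D3/TZVP in the gas phase (above the product as the data set optimised it on its own).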